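`C[C@@:4]1([CH:6]=O)[CH:1]=[CH:2][CH:8]=[C:7]1Cl>>C[C:4]1=[C:7](Cl)[CH:8]=[CH:2][C@H:1]1[CH:6]=O`

`CC(=O)O[C:7]1=[CH:8][CH:2]=[CH:1][C@:4]1(C)[CH:6]=O>>CC(=O)O[C:7]1=[C:4](C)[C@@H:1]([CH:6]=O)[CH:2]=[CH:8]1`

Taken from left to right as drawn, the one reaction is a [1,5]-sigmatropic shift of an acyl group around a cyclopentadiene ring and so is the other.

One group is the single change between the two reactions: the chloro member has a chlorine atom on C7, and the acetoxy member has an acetoxy group there, bonded to the ring through its single-bonded oxygen. On the left-hand side of each reaction stands a cyclopentadiene ring with double bonds C1-C2 and C8-C7, and C4 is its saturated carbon, carrying a methyl group and a formyl group whose carbon is C6. On the right-hand side stands a cyclopentadiene ring with the formyl group on C1 and double bonds C4-C7 and C2-C8. In both members the right-hand side has the new bond C6-C1, and C6-C4 is gone. C4-C7 and C2-C8 rise to double bonds, while C1-C2 and C8-C7 drop to single bonds. The changed group stands on C7 on both sides. C7 is an end of two bonds that change order, and it is bonded to C4, the atom that loses the formyl group. C1, the atom that takes up the formyl group, lies one ring atom further off, with C4 between it and C7.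

The four reaction energies are electronic energies, computed for the gas phase; reactants and products keep the structures optimised at B3LYP-D3(BJ)/def2-SVP, at whichever level their energy is computed; lower means further towards the negative; at 1.0 kcal/mol or less apart, two reaction energies are too close to call; for both members the reaction energy is taken between the reactant and the product, each at its lowest located minimum, right-hand side less left-hand side.

At B3LYP/def2-SVP, -2.4 kcal/mol is computed as the reaction energy of the chloro member, -1.2 kcal/mol as that of the acetoxy member: a difference of 1.2 kcal/mol, and the chloro member lies lower.

At B3LYP-D3(BJ)/def2-SVP the chloro member shows a reaction energy of -1.4 kcal/mol, the acetoxy member one of -0.5 kcal/mol; neither is named as the lower, since 0.9 kcal/mol is too close to call.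

The difference, the acetoxy member's reaction energy less the chloro member's, is what a formal exchange would cost or give: the acetoxy member's reaction forwards together with the chloro member's backwards.

From B3LYP/def2-SVP to B3LYP-D3(BJ)/def2-SVP, +1.0 kcal/mol is the shift of the chloro member's reaction energy and +0.7 kcal/mol that of the acetoxy member's; that takes the difference from +1.2 kcal/mol to +0.9 kcal/mol: a change of 0.3 kcal/mol.

Within the class (155 counted pairs from 129 reactions), the median sizes are 0.9 kcal/mol for the shift of a reaction energy and 0.3 kcal/mol for the change of a difference; in eight pairs out of ten the change stays at 0.8 kcal/mol or less; for the 77 pairs that can be ranked at B3LYP/def2-SVP, the ranking at B3LYP-D3(BJ)/def2-SVP is the same in 66, reversed in none and too close to call in 11; this pair is part of that count.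

Looking ahead to the next pair of this class, the difference at B3LYP-D3(BJ)/def2-SVP can be put equal to the one at B3LYP/def2-SVP, a rule that is off by 0.8 kcal/mol or less eight times out of ten; of the 77 ranked pairs the ranking survives in 66; one reaction energy alone shifts by 0.9 kcal/mol in the median, at least double the 0.3 kcal/mol of a difference; the counts compare one setting with the other and give no verdict on either level.

The rule, applied to this pair, misses by 0.3 kcal/mol, within the 0.8 kcal/mol allowed; the ranking that can be given at B3LYP/def2-SVP, with the chloro member lower, is too close to call at B3LYP-D3(BJ)/def2-SVP.

How often such an estimate holds was counted on some computed cases of the class; for further cases it may hold less often.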